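Take the drawing and ask what sits on the reacting atoms: `C[n:7]1[n:8][n:2][c:1](-c2ccc(-c3cccc(F)c3)cc2)[n:6]1>>C[N-:7][N+:6]#[C:1]c1ccc(-c2cccc(F)c2)cc1.[N:8]#[N:2]`. As drawn, from left to right, this step is a loss of dinitrogen from a 2-substituted tetrazole to a nitrile imine. What do you see on the left? You see a five-membered ring of four nitrogens and one carbon, and with the labels it reads N7, N8, N2, C1, N6, closing back onto N7. Which groups hang on that ring? You find two. N7 carries a methyl group. C1 carries a phenyl ring, and the para position of that ring bears a second phenyl ring, with a fluorine meta to the link between the two rings. N8, N2 and N6 carry no substituent, and the ring is drawn with no formal charges. Which bonds must break? There are two: C1-N2 and N7-N8. N8 and N2 are neighbours in the ring, and they make up the dinitrogen molecule on the right, where N8-N2 is drawn as a triple bond. What is the other product? It is an open chain, and you read it from the methyl group through N7 and N6 to C1, which bears the aryl group. There, C1-N6 is drawn as a triple bond. Where do the formal charges stand in that chain? You find the minus on N7 and the plus on N6.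

The level is B3LYP-D3(BJ)/def2-SVP throughout, and the kind of energy is electronic; every structure stays as optimised in the gas phase; a solvent model changes the energy alone; a barrier is counted from the reactant at its lowest located minimum. This step has a barrier of 44.0 kcal/mol in the gas phase and one of 47.2 kcal/mol in a conductor-like polarizable continuum model of acetonitrile, a shift of +3.2 kcal/mol with the change of medium. Among the steps counted for the class, 274 in all, the median shift of the barrier is +3.0 kcal/mol; eight of ten lie between +1.0 kcal/mol and +3.6 kcal/mol; this step, itself counted, lies within that span. When a further step of the class is taken up, the class's rule gives that step's barrier in the conductor-like model of acetonitrile as the one in the gas phase plus 3.0 kcal/mol, the margin being 2.0 kcal/mol, the farthest that the span runs from its median; what the margin covers is the shift's spread among the counted steps, not a model's error; with 2.0 kcal/mol of margin on 3.0 kcal/mol, eight cases of ten share the sign of the shift, while its size runs from +1.0 kcal/mol to +3.6 kcal/mol. This step's barrier by the rule is 44.0 kcal/mol plus 3.0 kcal/mol, which is 47.0 kcal/mol; in the conductor-like model of acetonitrile the calculation finds 47.2 kcal/mol, a distance of 0.2 kcal/mol, inside the margin; had nothing been added, 3.2 kcal/mol would lie between the two.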